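`C/[CH:2]=[N:9]/[N:6]=[N:7]\O`

A: The ring to watch has four atoms, C2, N9, N6 and N7, and the reaction as drawn is `C/[CH:2]=[N:9]/[N:6]=[N:7]\O>>C[CH:2]1[N:7](O)[N:6]=[N:9]1`.

B: The reactant has no ring at all. Go through its chain atom by atom.

A: C2 carries a methyl group and one hydrogen and is double-bonded to N9. N9 is singly bonded to N6. N6 is double-bonded to N7, and N7 carries the hydroxyl group. The chain holds two double bonds. Its reacting ends are C2 and N7.

B: Now the product, the same way.

A: C2 has N7 and N9 as ring neighbours, beside its methyl group and its hydrogen. N7 keeps the hydroxyl group and is joined to C2 and N6. N6 and N9 share the one double bond left. The ring is made of one carbon and three nitrogens.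

B: Then name the changes bond by bond.

A: C2-N7 forms, and that new bond closes the ring. C2-N9 drops to a single bond. N6-N9 rises to a double bond. N7-N6 drops to a single bond. One bond forms, none breaks, and the other three change their order.

B: So the double bond at N6 swaps its partner, from N7 to N9. State the conventions, and then we follow the path.

A: Unless something else is named, an energy here is an electronic energy at B3LYP-D3(BJ)/def2-SVP in the gas phase, and a barrier is counted from the minimum at the reactant end of the path. Also, bond orders are Wiberg bond orders in the IAO basis and charges are IAO charges.

B: C2-N7 is the bond to track. How far has it come in the middle of the stretch of bond changes?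

A: In the calculation, at 50% of the stretch of the path in which the bonds change the electronic energy at B3LYP-D3(BJ)/def2-SVP in the gas phase is 68.7 kcal/mol above the minimum at the reactant end of the path, with C2-N7 at 2.13 Å (bond order 0.46).

B: At which point is C2-N7 half changed?

A: C2-N7 is half changed at 51% of the stretch of the path in which the bonds change.

B: Where does the transition state lie?

A: The transition state comes at 55% of that stretch, and judged by how far the bond changes have come, the transition state is central.

B: How high does it stand?

A: The climb comes out as a barrier of 69.4 kcal/mol in electronic energy above the minimum at the reactant end of the path at B3LYP-D3(BJ)/def2-SVP in the gas phase. Beside it stands a barrier of 67.3 kcal/mol in electronic energy above the minimum at the reactant end of the path at ωB97M-V/def2-TZVP//B3LYP-D3(BJ)/def2-SVP in the gas phase. The path has a single stage.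

B: Stay with C2-N7, the bond that closes the ring, and go on towards the product side.

A: For that bond, at 95% of the stretch of the path in which the bonds change the electronic energy at B3LYP-D3(BJ)/def2-SVP in the gas phase is 48.4 kcal/mol above the minimum at the reactant end of the path, with C2-N7 at 1.78 Å (bond order 0.88). The point at 95% of that stretch is not the path's end: its energy stands 24.9 kcal/mol above the minimum at the product end of the path. The calculation finds a reaction energy of 23.5 kcal/mol in electronic energy between the minima at the two ends of the path at B3LYP-D3(BJ)/def2-SVP in the gas phase.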